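`F/[CH:9]=[CH:7]/[CH:1]=[CH2:6].COC(=O)[CH:3]=[CH2:4]`

Question: what does each side of this step consist of, and which bonds differ between the two sides? A fluorine atom sits on C9 and a methoxycarbonyl group on C3, while C6 and C4 are methylene ends, and the step as drawn is `F/[CH:9]=[CH:7]/[CH:1]=[CH2:6].COC(=O)[CH:3]=[CH2:4]>>COC(=O)[C@@H:3]1[CH2:6][CH:1]=[CH:7][C@H:9](F)[CH2:4]1`. As drawn, from left to right, this step is a Diels-Alder reaction. On the left stands the diene `[CH2:6]=[CH:1]/[CH:7]=[CH:9]/F`, an open chain of four carbons running C6, C1, C7, C9, with double bonds drawn at C6-C1 and C7-C9 and a single bond at C1-C7. Beside it stands the dienophile `[CH2:4]=[CH:3]C(=O)OC`, whose carbon-carbon double bond is C3-C4. On the right stands one molecule, `COC(=O)[C@@H:3]1[CH2:6][CH:1]=[CH:7][C@H:9](F)[CH2:4]1`, with a ring of six carbons running C3, C6, C1, C7, C9, C4. Two bonds form: C6-C3 joins the methylene end of the diene to the carbon bearing the methoxycarbonyl group, and C9-C4 joins the carbon bearing fluorine to the methylene end of the dienophile. C6-C1, C7-C9 and C3-C4 each drop to a single bond, and C1-C7 rises to a double bond. In the product C4 stands between the two substituted ring carbons, C3 and C9, which are drawn as stereocentres, each with one hydrogen. Each reaction energy is taken between the separate, relaxed molecules of the two sides; electronic energies in the gas phase are used throughout; the geometries come from B3LYP-D3(BJ)/def2-SVP and stay the same at both levels. For this step the calculation gives a reaction energy of -39.0 kcal/mol at B3LYP/def2-SVP and of -46.0 kcal/mol at B3LYP-D3(BJ)/def2-SVP, a shift of -7.0 kcal/mol. Among the 4,069 steps counted for this class, the same change of level shifts the reaction energy by -9.3 kcal/mol in the median, by -11.3 kcal/mol to -7.7 kcal/mol in eight of ten; among those counted, this step lies over that span. For a further step of this class, its reaction energy at B3LYP/def2-SVP less 9.3 kcal/mol stands for the one at B3LYP-D3(BJ)/def2-SVP, give or take 2.0 kcal/mol, as far as that span reaches from the median; the margin tells how well the one level can stand in for the other in this class, not how accurate either is. This step by the rule: -39.0 kcal/mol less 9.3 kcal/mol comes to -48.3 kcal/mol; the calculation at B3LYP-D3(BJ)/def2-SVP has -46.0 kcal/mol, a gap of 2.3 kcal/mol, outside the margin.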